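`O[NH:8][CH2:6][O:3][CH3:2]`

Student: If I swap the hydrogen on N8 for a methyl group, what happens to the barrier of this fragmentation?

Tutor: Start with the drawings. The hydrogen member is `O[NH:8][CH2:6][O:3][CH3:2]`, the methyl member is `C[N:8](O)[CH2:6][O:3][CH3:2]`. In each, N8 carries a hydroxyl group and the methylene carbon C6. C6 is joined to the ether oxygen O3, and O3 bears the methyl carbon C2. The step is `O[NH:8][CH2:6][O:3][CH3:2]>>[O:3]=[CH2:6].O[NH:8][CH3:2]`. The bond C2-N8 forms, C2-O3 breaks and C6-N8 breaks, and formaldehyde leaves. The reacting atoms make a ring of four at the transition state. The varied group sits directly on N8, an atom that takes part in two of the three bonds named.

A forecaster who saw only the structures reasoned that N8 attacks C2 as an internal nucleophile. It reasoned that a methyl group would push electron density toward the lone pair on nitrogen, so that the nitrogen should bond to C2 more willingly. The forecaster thought that the same donation would also weaken the link from nitrogen to the methylene carbon. It expected some cost from the extra group near the four-membered ring, but it judged that the electronic gain would outweigh it. The forecaster therefore expected the methyl member to have the lower barrier.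

A word on conventions: unless something else is named, an energy here is an electronic energy at ωB97M-V/def2-TZVP on geometries from B3LYP-D3(BJ)/def2-SVP in the gas phase, and a barrier is counted from the minimum at the reactant end of the path. On the ordering of the two members, the blind forecast that the methyl member would have the lower barrier holds: the barrier in electronic energy above the minimum at the reactant end of the path at ωB97M-V/def2-TZVP//B3LYP-D3(BJ)/def2-SVP in the gas phase for the hydrogen member, 73.8 kcal/mol, is higher than that for the methyl member, 70.0 kcal/mol. The barrier in electronic energy above the minimum at the reactant end of the path at ωB97M-V/def2-TZVP//B3LYP-D3(BJ)/def2-SVP in the gas phase of the methyl member lies 3.8 kcal/mol below that of the hydrogen member. For the size of that gap, the blind forecast of 2.5 kcal/mol for the gap by which the methyl member would lie below the other, both barriers taken in electronic energy above the minimum at the reactant end of the path at ωB97M-V/def2-TZVP//B3LYP-D3(BJ)/def2-SVP in the gas phase, came out 1.3 kcal/mol too small, which counts as a hit.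

Now look at the transition states themselves, and note that the bond orders are of Wiberg's kind, in the IAO basis, at B3LYP-D3(BJ)/def2-SVP. The group stands on N8. Take the N8 bonds in the hydrogen member: at the transition state of the hydrogen member, C6-N8 is less advanced than C2-N8, and at the transition state of the hydrogen member, C2-O3 is further along than C6-N8. Turning to the other reactant, at the transition state of the methyl member, C6-N8 is less advanced than C2-N8, and at the transition state of the methyl member, C6-N8 is less advanced than C2-O3. Along the path, the transition state is early in both members. Set side by side, the two members are about the same in the mean share of their change in bond order that the three forming and breaking bonds have made, the share of its change in bond order that C2-N8 has made, the share of its change in bond order that C2-O3 has made, the share of its change in bond order that C6-N8 has made and the synchronicity, all at the transition state. As to where the step ends, the reaction energy in electronic energy between the minima at the two ends of the path at ωB97M-V/def2-TZVP//B3LYP-D3(BJ)/def2-SVP in the gas phase for the hydrogen member, 7.4 kcal/mol, and that for the methyl member, 6.4 kcal/mol, are about the same.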